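Let us start with what is on the board: `O=c1o[cH:4][cH:1][cH:9][c:5]1Cl.CC(C)(C)[C:3]#[CH:6]>>CC(C)(C)[C:3]1=[CH:6][C@@H:4]2OC(=O)[C@@:5]1(Cl)[CH:9]=[CH:1]2`. We have a six-membered ring holding one oxygen, with a carbonyl carbon bonded to that oxygen. Chlorine sits on C5, right next to the carbonyl carbon, and C4 is the ring carbon bonded to the ring oxygen. The alkyne brings C3 and C6, and C6 carries a hydrogen. Two bonds form, C5-C3 and C4-C6. C3 carries the group we vary: tert-butyl in one member, 2-furyl in the other, the 2-furyl alkyne being `C#Cc1ccco1`. The change sits directly on an atom that takes up a new bond, and that new bond runs to the carbon with the chlorine.

The forecaster reasoned that the ring would act as an electron-poor diene. It thought that a dienophile with a donating, conjugating group should suit such a diene. The flat 2-furyl ring would donate into the alkyne and would lower the energy of the transition state. The tert-butyl group would offer only weak electronic help, and its three methyls would press against the chlorine on C5. The forecaster concluded that the 2-furyl member would have the lower barrier, and it guessed a size for the gap as well.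

Energies are given in electronic energy at ωB97M-V/def2-TZVP//B3LYP-D3(BJ)/def2-SVP in the gas phase, unless something else is named, and a barrier is counted from the separated molecules. The blind forecast that the 2-furyl member would have the lower barrier holds: the barrier in electronic energy above the separated molecules at ωB97M-V/def2-TZVP//B3LYP-D3(BJ)/def2-SVP in the gas phase for the tert-butyl member, 24.4 kcal/mol, is higher than that for the 2-furyl member, 21.4 kcal/mol. On the size of the gap, the blind forecast of 3.5 kcal/mol for the gap by which the 2-furyl member would lie below the other, both barriers taken in electronic energy above the separated molecules at ωB97M-V/def2-TZVP//B3LYP-D3(BJ)/def2-SVP in the gas phase, came out 0.5 kcal/mol too large, which counts as a hit. For the swap on C3, the barrier in electronic energy above the separated molecules at ωB97M-V/def2-TZVP//B3LYP-D3(BJ)/def2-SVP in the gas phase of the 2-furyl member lies 3.0 kcal/mol below that of the tert-butyl member.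

Now we walk to the transition state of each member. Bond orders are Wiberg bond orders in the IAO basis and charges are IAO charges, at B3LYP-D3(BJ)/def2-SVP. The transition state is early in both members. The group stands on C3. The bond to ask about is C5-C3, with C4-C6 at the other end of the alkyne. At the transition state of the tert-butyl member, C5-C3 is less advanced than C4-C6. At the transition state of the 2-furyl member, C4-C6 is further along than C5-C3.

How evenly do the two forming bonds share the work? The synchronicity at the transition state of the tert-butyl member, 0.62, is larger than that at the transition state of the 2-furyl member, 0.43. Several other quantities go on the board next. The two members are about the same in the mean share of their change in bond order that the two forming bonds have made, the charge on C5, the charge on C4 and the charge on C3, all at the transition state.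

What remains is where the step ends. The reaction energy in electronic energy between the separate, relaxed molecules of the two sides at ωB97M-V/def2-TZVP//B3LYP-D3(BJ)/def2-SVP in the gas phase for the tert-butyl member, -35.0 kcal/mol, is higher than that for the 2-furyl member, -38.1 kcal/mol. Next to the barriers already on the board we write one further pair. The barrier in electronic energy above the separated molecules at B3LYP-D3(BJ)/def2-SVP in the gas phase for the tert-butyl member, 17.6 kcal/mol, is higher than that for the 2-furyl member, 13.5 kcal/mol.

That leaves the alkyne end that carries the hydrogen. C6 is the atom that bonds to C4. The charge on C6 at the transition state of the 2-furyl member, -0.19 e, is more positive than that at the transition state of the tert-butyl member, -0.23 e. Does the charge on C6 go along with the barrier in this pair?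

In this pair the lower barrier in electronic energy above the separated molecules at ωB97M-V/def2-TZVP//B3LYP-D3(BJ)/def2-SVP in the gas phase goes with the less negative charge on C6 at the transition state.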